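Let us start with what the board shows. We have two dienes, `[CH2:2]=[CH:3]/[CH:4]=[CH:6]/SC` and `[CH2:2]=[CH:3]/[CH:4]=[CH:6]/C(F)(F)F`, and each meets the same partner, `[CH2:8]=[CH:7]C=O`. Number the diene chain C2, C3, C4, C6. The varied group stands on C6, an atom that gains a new bond, so the change sits directly on a reacting atom: a methylthio group in one member, a trifluoromethyl group in the other. The aldehyde group stands on C7, and C7 is the atom that C6 must reach. The other end of the diene, C2, carries only hydrogens, and it must reach C8, the methylene end of the partner. Two bonds form, C2-C8 and C6-C7, and a ring of six atoms closes. C3-C4 rises to a double bond, while C2-C3, C4-C6 and C8-C7 drop to single bonds.

The forecaster reasoned that the sulfur lone pair would raise the highest occupied orbital of the diene and narrow the frontier orbital gap. It reasoned that the trifluoromethyl group would pull electron density from its diene and lower that orbital. The forecaster thought that an electron-poor diene would be a mismatch for an electron-poor partner. Both effects should point the same way. The forecaster expected the methylthio member to have the lower barrier, and it guessed at the gap between the two members.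

Energies are given in electronic energy at ωB97M-V/def2-TZVP//B3LYP-D3(BJ)/def2-SVP in the gas phase, unless something else is named, and a barrier is counted from the separated molecules. As to the direction, the blind forecast that the methylthio member would have the lower barrier holds: the barrier in electronic energy above the separated molecules at ωB97M-V/def2-TZVP//B3LYP-D3(BJ)/def2-SVP in the gas phase for the methylthio member, 15.2 kcal/mol, is lower than that for the trifluoromethyl member, 18.0 kcal/mol. The blind forecast of 6.0 kcal/mol for the gap by which the methylthio member would lie below the other, both barriers taken in electronic energy above the separated molecules at ωB97M-V/def2-TZVP//B3LYP-D3(BJ)/def2-SVP in the gas phase, came out 3.2 kcal/mol too large. Computed from one member to the other, the barrier in electronic energy above the separated molecules at ωB97M-V/def2-TZVP//B3LYP-D3(BJ)/def2-SVP in the gas phase of the methylthio member lies 2.8 kcal/mol below that of the trifluoromethyl member. A second pair of barriers stands beside these: the barrier in electronic energy above the separated molecules at B3LYP-D3(BJ)/def2-SVP in the gas phase for the methylthio member, 6.7 kcal/mol, is lower than that for the trifluoromethyl member, 10.1 kcal/mol.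

Now we go to the transition states. In each member the reacting atoms form a ring of six atoms, on an exo path, with the aldehyde's carbonyl group s-cis to the reacting double bond beside it. The varied group stands on C6. The bond to ask about now is C6-C7, and we read its length member by member. The optimised structures have it that C6-C7 at the transition state of the methylthio member, 2.75 Å, is longer than that bond at the transition state of the trifluoromethyl member, 2.53 Å. At the other end of the diene we look at C2-C8, where C2-C8 at the transition state of the trifluoromethyl member, 2.05 Å, is longer than that bond at the transition state of the methylthio member, 2.01 Å.

Next we turn to the bonding: the bond orders are of Wiberg's kind, in the IAO basis, at B3LYP-D3(BJ)/def2-SVP. With that measure in hand, the mean share of their change in bond order that the two forming bonds have made at the transition state of the trifluoromethyl member, 35%, and that at the transition state of the methylthio member, 32%, are about the same, and the transition state is early in both members. Bond by bond, at the transition state of the methylthio member, C6-C7 is less advanced than C2-C8, and C2-C8 is further along than C6-C7 at the transition state of the trifluoromethyl member. How evenly do the two forming bonds change in each member? The synchronicity at the transition state of the methylthio member, 0.50, is smaller than that at the transition state of the trifluoromethyl member, 0.69.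

In the calculation each member ends in its own ring product, `CS[C@@H]1C=CCC[C@H]1C=O` and `O=C[C@H]1CCC=C[C@@H]1C(F)(F)F`, and the reaction energy in electronic energy between the separate, relaxed molecules of the two sides at ωB97M-V/def2-TZVP//B3LYP-D3(BJ)/def2-SVP in the gas phase for the methylthio member, -43.2 kcal/mol, is higher than that for the trifluoromethyl member, -46.7 kcal/mol.

Does the C6-C7 distance at the transition state go along with the barrier in this pair?

In this pair the lower barrier in electronic energy above the separated molecules at ωB97M-V/def2-TZVP//B3LYP-D3(BJ)/def2-SVP in the gas phase goes with the longer C6-C7 distance at the transition state.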